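I start with what is drawn. The diene is `[CH2:7]=[CH:3][C:2](=[CH2:6])F`, and its fluorine sits on C2, an inner carbon, next to the methylene end C6. The other end is C7, joined to C3. The partner is `[CH2:4]=[C:1](Br)C(=O)OC`, where C1 bears both the bromine and the methyl ester group, and C4 is a bare methylene. C7-C1 forms and C6-C4 forms, so a six-membered ring closes. C3-C2 rises to a double bond. C7-C3, C2-C6 and C1-C4 each drop to a single bond. The product is `COC(=O)[C@@]1(Br)CC=C(F)CC1`. The path I follow is the exo one, with the ester carbonyl group s-cis to the reacting C1-C4 double bond.

How high is the climb? The forecaster reasoned that the ester group activates the alkene. It thought the fluorine would dampen the diene. It expected the fully substituted C1 and the exo approach to add to the cost. For the reaction energy, the forecaster reasoned that two pi bonds become two sigma bonds, and it expected a strong release of energy.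

I fix my convention now: unless something else is named, an energy here is an electronic energy at ωB97M-V/def2-TZVP on geometries from B3LYP-D3(BJ)/def2-SVP in the gas phase, and a barrier is counted from the separated molecules. For this saddle point I get a barrier of 18.1 kcal/mol in electronic energy above the separated molecules at ωB97M-V/def2-TZVP//B3LYP-D3(BJ)/def2-SVP in the gas phase. On the height, the blind forecast of 26.0 kcal/mol for the barrier in electronic energy above the separated molecules at ωB97M-V/def2-TZVP//B3LYP-D3(BJ)/def2-SVP in the gas phase lies 7.9 kcal/mol over the calculated value. Across the whole step I find a reaction energy of -50.6 kcal/mol in electronic energy between the separate, relaxed molecules of the two sides at ωB97M-V/def2-TZVP//B3LYP-D3(BJ)/def2-SVP in the gas phase. The blind forecast of -35.0 kcal/mol for the reaction energy in electronic energy between the separate, relaxed molecules of the two sides at ωB97M-V/def2-TZVP//B3LYP-D3(BJ)/def2-SVP in the gas phase lies 15.6 kcal/mol over the calculated value.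

Now I change the kind of energy, one move at a time. Zero-point energy comes in: going from electronic energy to electronic energy with zero-point energy at B3LYP-D3(BJ)/def2-SVP in the gas phase raises the barrier, counted from the separated molecules, by 1.4 kcal/mol. Then the enthalpy, which is a barrier of 19.0 kcal/mol in enthalpy above the separated molecules at ωB97M-V/def2-TZVP//B3LYP-D3(BJ)/def2-SVP in the gas phase. Then the harmonic free energy, and I have a barrier of 32.6 kcal/mol in free energy (harmonic, 1 atm) above the separated molecules at ωB97M-V/def2-TZVP//B3LYP-D3(BJ)/def2-SVP in the gas phase. The soft vibrations need a word. In the treatment after Grimme each vibration's entropy lies between that of a harmonic oscillator and that of a free rotor, the softer the vibration the closer to the rotor, while zero-point energy and enthalpy stay harmonic. With it the calculation gives a barrier of 33.3 kcal/mol in free energy (low modes after Grimme, 1 atm) above the separated molecules at ωB97M-V/def2-TZVP//B3LYP-D3(BJ)/def2-SVP in the gas phase. Changing the standard state leaves a barrier of 31.4 kcal/mol in free energy (low modes after Grimme, 1 M) above the separated molecules at ωB97M-V/def2-TZVP//B3LYP-D3(BJ)/def2-SVP in the gas phase.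

Next I keep the geometries and swap the level: with the saddle point and the minima on both sides kept as optimised at B3LYP-D3(BJ)/def2-SVP, the barrier in electronic energy above the separated molecules in the gas phase comes to 11.2 kcal/mol at B3LYP-D3(BJ)/def2-SVP, 10.5 kcal/mol at B3LYP-D3(BJ)/6-31G(d), 14.2 kcal/mol at M06-2X/6-31G(d) and 18.1 kcal/mol at ωB97M-V/def2-TZVP. Against the geometry's own level, in electronic energy in the gas phase, the change from B3LYP-D3(BJ)/def2-SVP to M06-2X/6-31G(d)//B3LYP-D3(BJ)/def2-SVP raises the barrier, counted from the separated molecules, by 3.0 kcal/mol. For the other small basis, in electronic energy in the gas phase, the change from B3LYP-D3(BJ)/def2-SVP to B3LYP-D3(BJ)/6-31G(d)//B3LYP-D3(BJ)/def2-SVP moves the barrier, counted from the separated molecules, by 0.6 kcal/mol, which counts as about the same.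

The medium is my final variable. For the polar one, going from the gas phase to the SMD (solvation model based on density) continuum model of acetonitrile at B3LYP-D3(BJ)/def2-SVP, in electronic energy, moves the barrier, counted from the separated molecules, by 0.8 kcal/mol, which counts as about the same. For the other, going from the gas phase to the SMD (solvation model based on density) continuum model of toluene at B3LYP-D3(BJ)/def2-SVP, in electronic energy, moves the barrier, counted from the separated molecules, by 0.4 kcal/mol, which counts as about the same.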